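A: Start at the reactant end of the path, where the five-membered ring is whole. The step as drawn is `COc1ccc(-c2ccc(-[c:9]3[n:6][s:8][c:5](=O)[o:3]3)o2)cc1>>COc1ccc(-c2ccc([C:9]#[N+:6][S-:8])o2)cc1.O=[C:5]=[O:3]`.

B: Walk me round that ring.

A: It runs C9, N6, S8, C5, O3, and O3 closes back onto C9. C5 carries the carbonyl oxygen. C9 carries the furan ring, and the furan in turn carries the methoxyphenyl group. The step drawn here, read from left to right, is a loss of carbon dioxide from a 1,3,4-oxathiazol-2-one to a nitrile sulfide.

B: Then which bonds must go?

A: Two break, C9-O3 and S8-C5. That frees C5 and O3, with the carbonyl oxygen, as carbon dioxide, and C5-O3 rises to a double bond. The drawing marks no new bond between atoms that were apart.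

B: And what stays on the furan side?

A: The chain C9, N6, S8, with C9 still joined to the furan. N6 bears the formal positive charge and S8 the formal negative one. C9-N6 is drawn as a triple bond there. The furan and the phenyl ring are drawn alike on both sides.

B: What do the numbers mean, once they come?

A: For the bonds, the bond orders are of Wiberg's kind, in the IAO basis and the charges are IAO charges. For the energies, what follows is electronic energy at B3LYP-D3(BJ)/def2-SVP in the gas phase wherever nothing else is named, with each barrier counted from the minimum at the reactant end of the path.

B: Give me C9-O3 and S8-C5 on the climb.

A: For those two, at 3% of the stretch of the path in which the bonds change the electronic energy at B3LYP-D3(BJ)/def2-SVP in the gas phase is 10.6 kcal/mol above the minimum at the reactant end of the path, with C9-O3 at 1.47 Å (bond order 0.93), S8-C5 at 1.85 Å (0.97).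

B: Where does the transition state lie?

A: The transition state comes at 46% of the stretch of the path in which the bonds change. The two breaking bonds have made 59% of their change in bond order at the transition state, on average: by that measure (under 40% early, over 60% late) it is central; where it lies on the way, in per cent of the stretch, is another measure.

B: How high is it?

A: In the calculation, the climb comes out as a 34.4 kcal/mol barrier in electronic energy above the minimum at the reactant end of the path at B3LYP-D3(BJ)/def2-SVP in the gas phase. Beside it stands a 41.8 kcal/mol barrier in electronic energy above the minimum at the reactant end of the path at ωB97M-V/def2-TZVP//B3LYP-D3(BJ)/def2-SVP in the gas phase.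

B: Do C9-O3 and S8-C5 change together or one after the other?

A: Along the path C9-O3 changes before S8-C5. C9-O3 reaches half of its change at 31% of the stretch of the path in which the bonds change, and S8-C5 reaches half of its change at 50% of that stretch.

B: One more look at the same two bonds, C9-O3 and S8-C5.

A: Holding to those two, at 50% of the stretch of the path in which the bonds change the electronic energy at B3LYP-D3(BJ)/def2-SVP in the gas phase is 34.2 kcal/mol above the minimum at the reactant end of the path, with C9-O3 at 2.08 Å (bond order 0.23), S8-C5 at 2.17 Å (0.52). The point at 50% of that stretch is not the path's end: its energy stands 26.5 kcal/mol above the minimum at the product end of the path. The calculation gives a reaction energy in electronic energy between the minima at the two ends of the path at B3LYP-D3(BJ)/def2-SVP in the gas phase that comes to 7.7 kcal/mol. This step's reaction energy is better taken from ωB97M-V/def2-TZVP, which on the same geometries gives +17.6 kcal/mol.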